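`C[c:8]1[cH:2][cH:4][nH][c:9]1O`

A methyl group on C8 and a hydroxyl group on C9 stand at the reacting atoms of the step `C[c:8]1[cH:2][cH:4][nH][c:9]1O>>C[C:8]1=[CH:2][CH:4]2N[C:9]12O`, and the ring nitrogen, which bears a hydrogen, is bonded to both C9 and C4. The steps of its class are taken from two public data sets and computed anew: those in which the same pattern of bonds between the same elements forms, breaks and changes in order. The reactant is a pyrrole with five ring atoms: the nitrogen and four carbons, running C9, C8, C2, C4 around the ring. C2 and C4 each carry one hydrogen, C8 carries the methyl group, and C9 carries the hydroxyl group and has no hydrogen of its own. C9 and C4 are the two carbons attached to the nitrogen, and in the reactant no bond joins them. Drawn with localised bonds, the ring has double bonds at C9-C8 and C4-C2 and a single bond at C8-C2. In this step one bond forms, C9-C4, and no bond breaks. C9-C8 drops to a single bond. C4-C2 drops to a single bond as well. C8-C2 rises to a double bond. No hydrogen moves, and the methyl group, the hydroxyl group and the nitrogen stay on the atoms that held them. The product is bicyclic. The new C9-C4 bond divides the five-membered ring into a four-membered ring of carbon atoms and a three-membered ring that contains the nitrogen, and the two rings share that bond. C9 now bears the hydroxyl group, the nitrogen, C8 and C4, all through single bonds, and C4 bears one hydrogen, the nitrogen, C2 and C9. Counted from the minimum at the reactant end of the path: electronic energies, gas phase, geometries from B3LYP-D3(BJ)/def2-SVP throughout. This step's barrier reads 97.8 kcal/mol at M06-2X/def2-TZVP and 96.6 kcal/mol at ωB97M-V/def2-TZVP, a move by -1.2 kcal/mol. Over 60 steps of the class, computed alike, that change has a median of -1.2 kcal/mol; its middle eight tenths run from -1.9 kcal/mol to -0.7 kcal/mol: this step lies inside that span. In eight of ten or more of these steps the class's median, added to the barrier at M06-2X/def2-TZVP, gave the barrier at ωB97M-V/def2-TZVP to within 0.7 kcal/mol: on a next step of the class computed alike allow for that much. For this step the sum is 96.6 kcal/mol and the barrier at ωB97M-V/def2-TZVP 96.6 kcal/mol: 0.0 kcal/mol apart, within the allowance; with nothing added the two barriers lie 1.2 kcal/mol apart; this step is one of the 60 steps counted.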